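`O[C:6](O)=[O:7].C[CH:11]=[CH2:3]>>C[C@H:11]1[C:6](O)(O)[O:7][CH2:3]1` is the first reaction. `C[N:5](O[CH:10]=[CH2:4])[C:9](N)=O>>C[N:5]1O[CH:10]1[CH2:4][C:9](N)=O` is the second reaction. When carbonic acid adds across propene, and when a urea with a vinyloxy group on one nitrogen reorganises on its own, which of the two has the higher barrier in electronic energy, and how far apart do the two stand in free energy?

I start with the acid. Carbonic acid is one carbon, C6, with two hydroxyl groups and a double bond to O7. That is the whole molecule. Propene is the partner. It has a methyl group on C11, and C11 is joined by a double bond to the terminal methylene carbon C3.

I read the product. C11-C6 forms. C3-O7 forms. So each end of one double bond finds an end of the other. C11-C3 drops to a single bond. C6-O7 drops to a single bond. The drawn result is a ring of C11, C6, O7 and C3: three carbons and one oxygen. I walk round it. C6 now has four single bonds: to its two hydroxyl oxygens, to O7 and to C11. The hydroxyl groups have stayed on C6. The methyl group has stayed on C11. C3 is now a ring methylene bound to oxygen. C11 carries a hydrogen, the methyl group, C3 and C6, four different neighbours, and the product is drawn with one defined configuration there. No double bond is left anywhere in the product. The carbonyl group of the acid is gone, and so is the alkene. What is new is a cyclic ether, with a carbon bearing two hydroxyl groups next to the ring oxygen. Every atom of both partners ends up in the one product.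

Next comes the urea. Its carbonyl carbon C9 carries an amino group, a double-bonded oxygen and N5. N5 bears a methyl group, C9 and an oxygen. That oxygen has no label, and it links N5 to C10. C10 is joined by a double bond to the terminal methylene carbon C4. So the chain runs from C9 through N5 and the oxygen to C10, and on to C4.

Now its product. C9-C4 forms. N5-C9 breaks. N5-C10 forms. C10-C4 drops to a single bond. I read it like a move: the group made of C9, its amino group and its carbonyl oxygen leaves N5 and lands on C4. That group stays whole. The unlabelled oxygen stays bound to N5 and to C10. N5, C10 and that oxygen now make a three-membered ring: one nitrogen, one oxygen, one carbon. N5 keeps its methyl group. C10 was an alkene carbon and is now a ring carbon. Its side chain starts at C4, now a methylene group between the ring and C9. The urea has become a primary amide: C9 is bound to carbon where it was bound to nitrogen. The alkene is gone. The carbonyl group remains.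

Now the two side by side, from the drawings alone. Each reaction forms two bonds. Each takes a carbon-carbon double bond down to a single bond. Each ends as one molecule holding a new ring. In each, the reacting atoms form a ring of four atoms at the transition state. The differences are many. The first reaction starts from two molecules, the second from one. In the first, no bond breaks in the drawing: a carbon-carbon and a carbon-oxygen double bond each go to single. The second breaks a carbon-nitrogen bond. The first ends with a four-membered ring, the second with a three-membered ring. The first loses its carbonyl group, the second keeps one. Nitrogen takes part in the second and has no place in the first.

I take stock: two molecules go into the first reaction, one into the second reaction; in neither is a hydrogen among the atoms whose bonds form or break.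

The first reaction's barriers are counted from the separated molecules, the second's from the minimum at the reactant end of the path; all stand at ωB97M-V/def2-TZVP on geometries from B3LYP-D3(BJ)/def2-SVP in the gas phase. A frequency calculation at B3LYP-D3(BJ)/def2-SVP gives the zero-point and thermal terms; the temperature is 298.15 K.

The barrier of the first reaction, kind by kind, in kcal/mol: 63.9 (electronic energy), 64.0 (with zero-point energy), 63.4 (enthalpy), 75.5 (free energy, harmonic, 1 atm), 73.9 (free energy, low modes after Grimme, 1 M). From electronic energy to free energy, the second reaction's barrier in kcal/mol reads 73.8 (electronic energy), 71.9 (zero-point energy added), 71.3 (enthalpy), 73.6 (free energy, harmonic, 1 atm), 73.0 (free energy, low modes after Grimme, 1 M).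

At 298.15 K a move of the standard state from 1 atm to 1 M takes 1.9 kcal/mol (RT ln 24.46) off a free-energy barrier where two molecules become one saddle point, as in the first reaction; where one species goes in, as in the second reaction, it changes nothing. Apart from the standard state, the last step moves the first reaction's barrier by +0.3 and the second's by -0.6 kcal/mol: the low modes' treatment after Grimme.

In the calculation, with propene taking up carbonic acid beside the urea reorganising alone, in electronic energy the second reaction's barrier is the higher by 9.9 kcal/mol; in free energy (low modes after Grimme, 1 M) the two lie within 1.0 kcal/mol of each other: the gap has closed to within that mark.

Two molecules end as one ring in the first reaction, and one molecule ends as another ring in the second. Counted as the first reaction's barrier less the second's, the gap goes from -9.9 kcal/mol in electronic energy to +0.9 kcal/mol in free energy (low modes after Grimme, 1 M); of this change by +10.8 kcal/mol, zero-point energy gives +2.0, the step to enthalpy 0.0, the step to free energy +9.8 and the last step -1.0 kcal/mol. No step moves the gap as far as the step to free energy; the step to free energy and the last step pull against each other.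

With propene and carbonic acid on the left of one arrow and the urea alone on the left of the other, going from enthalpy to free energy (harmonic, 1 atm) moves the first reaction's barrier by +12.1 and the second reaction's by +2.3 kcal/mol: the first reaction's step is the higher by 9.8 kcal/mol.

Carbonic acid and propene are one structure at the saddle point. Of the first reaction's step of +12.1 kcal/mol from enthalpy to free energy (harmonic, 1 atm), translation gives +10.6, rotation +5.0, the vibrations -3.5 kcal/mol.

The urea is still one structure at its saddle point. The second reaction: translation 0.0, rotation +0.2, vibrations +2.1 kcal/mol: together the step of +2.3 kcal/mol from enthalpy to free energy (harmonic, 1 atm).

Now the two drawings next to each other: translation and rotation, the motion of whole molecules, move the first reaction's barrier by +15.6 and the second reaction's by +0.2 kcal/mol: in the first reaction the vibrations give back a part of what the lost motion costs.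

For my pair, carbonic acid with propene beside the lone urea, the step from enthalpy to free energy is the higher for the reaction from two molecules, as in 100 of 100 pairs of this kind. Two molecules that move and turn freely become one structure at the saddle point; motions of whole molecules become vibrations, entropy is lost, and at 298.15 K that loss raises the free-energy barrier.

Both drawings once more, the propene addition and the urea: adding zero-point energy moves the second reaction's barrier by -1.9 and the first reaction's by +0.1 kcal/mol: the second reaction's step is the lower by 2.0 kcal/mol.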